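Let us put the step on the board: `FC(F)(F)[C:9]([CH:6]=[CH2:8])=[CH2:5].c1cc(C[CH:4]=[O:2])co1>>FC(F)(F)[C:9]1=[CH:6][CH2:8][O:2][C@H:4](Cc2ccoc2)[CH2:5]1`. The forecaster judged the electronics unfavorable for a fast reaction. That was the opening thought on seeing these structures, and we will come back to it once we have named the players.

The step drawn here, read from left to right, is a hetero-Diels-Alder reaction of a diene with a heterodienophile. We fix the names next: partner A is `[CH2:8]=[CH:6][C:9](=[CH2:5])C(F)(F)F`, which bears C5, C6, C8 and C9, and partner B is `[O:2]=[CH:4]Cc1ccoc1`, which bears O2 and C4.

Now we read the drawing. In partner A the trifluoromethyl group stands on C9. C5 is the methylene end joined to C9, and C8 is the methylene end joined to C6. In partner B the carbon C4 carries the oxygen O2 and a furylmethyl arm. On the right of the arrow we see a ring of six atoms: C9, C6, C8, O2, C4 and C5. To get there, C5-C4 forms and C8-O2 forms. C9-C6 rises to a double bond, C5-C9 and C6-C8 drop to single bonds, and C4-O2 drops to a single bond.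

Back to the forecaster's argument. The forecaster reasoned that the aldehyde was an ordinary aliphatic one with no extra activation. It reasoned that the trifluoromethyl group would drain the diene and weaken its donor ability toward C4. The forecaster concluded that neither partner was matched to the other. It also expected an entropic cost from bringing two molecules together. From these points the forecaster inferred a figure for the free-energy barrier.

The forecaster expected the two new bonds to be unequal. It reasoned that C5-C4 should be the leading interaction because C4 was the electron-poor end of the carbonyl. It thought that C8-O2 would lag because the oxygen was a poorer acceptor. It expected C8-O2 to stand clearly longer than C5-C4 at the transition state. The forecaster judged from this unevenness that the transition state would be central.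

That is the whole forecast on the board, and we now turn to the calculation. We fix our terms: here the level is PBE0-D3(BJ)/def2-TZVP//B3LYP-D3(BJ)/def2-SVP in the gas phase, energies are told in free energy (harmonic, 1 M) and a barrier is measured from the separated molecules, save where something else is named.

We begin with the frontier orbitals of the two partners. The gap from the HOMO of partner B to the LUMO of partner A at B3LYP-D3(BJ)/def2-SVP, 4.8 eV, is smaller than the gap from the HOMO of partner A to the LUMO of partner B at B3LYP-D3(BJ)/def2-SVP, 6.3 eV. Next we ask what it costs to deform the two molecules. The electronic distortion energy of partner A at B3LYP-D3(BJ)/def2-SVP in the gas phase, 25.7 kcal/mol, is larger than that of partner B, 14.3 kcal/mol. The partners, once distorted, meet with an electronic interaction energy of -21.4 kcal/mol between the two distorted partners at the transition state at B3LYP-D3(BJ)/def2-SVP in the gas phase. For the climb in electronic energy we have an 18.5 kcal/mol barrier at B3LYP-D3(BJ)/def2-SVP in the gas phase, in electronic energy, above the separated molecules. In free energy the climb comes out as a 32.1 kcal/mol barrier at PBE0-D3(BJ)/def2-TZVP//B3LYP-D3(BJ)/def2-SVP in the gas phase, in free energy (harmonic, 1 M), above the separated molecules. The blind forecast of 32.0 kcal/mol for the barrier in free energy (harmonic, 1 M) above the separated molecules at PBE0-D3(BJ)/def2-TZVP//B3LYP-D3(BJ)/def2-SVP in the gas phase came out 0.1 kcal/mol too low, which counts as a hit. Across the whole step we have a -17.6 kcal/mol reaction energy at PBE0-D3(BJ)/def2-TZVP//B3LYP-D3(BJ)/def2-SVP in the gas phase, in free energy (harmonic, 1 M), between the separate, relaxed molecules of the two sides.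

What does the route look like between the two ends? The path has a single stage. We go to the saddle point and look at the two new bonds one at a time. The optimised structure has C5-C4 at 2.06 Å at the transition state. The forecast of 2.05 Å for C5-C4 came out 0.01 Å too short, which counts as a hit. For the carbon-oxygen bond we read C8-O2 at 2.04 Å. The forecast of 2.40 Å for C8-O2 came out 0.36 Å too long. In the finished ring the calculation has C5-C4 at 1.53 Å at the product end of the path and C8-O2 at 1.41 Å.

Lengths alone leave one question open, and for it we turn to the electrons. For what comes now, the bond orders are of Wiberg's kind, in the IAO basis and the charges are IAO charges, at B3LYP-D3(BJ)/def2-SVP. The saddle point carries a bond order of 0.45 for C5-C4 at the transition state and a bond order of 0.35 for C8-O2. Within partner A we find a bond order of 1.38 for C9-C6, a bond order of 1.40 for C5-C9 and a bond order of 1.47 for C6-C8. Within partner B we find a bond order of 1.45 for C4-O2. Where does the saddle point stand between the two ends? C5-C4 has made 46% of its change in bond order, and C8-O2 has made 36% of its change in bond order. On average the two forming bonds stand at 41% of their change in bond order. The blind forecast that the transition state would be central holds: this is a central transition state.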